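`[H]/[O+:3]=[C-:1]/[CH2:2][C:7](=O)ON` is the starting structure of the first reaction, and `[H]/[O+:12]=[C-:4]/[CH2:5]C(C)=O` is the starting structure of the second reaction. Written whole, the two steps are `[H]/[O+:3]=[C-:1]/[CH2:2][C:7](=O)ON>>NO[C:7](=O)[C:1]([OH:3])=[CH2:2]` and `[H]/[O+:12]=[C-:4]/[CH2:5]C(C)=O>>CC(=O)/[CH:5]=[CH:4]/[OH:12]`.

Begin with the opening molecule of the first reaction. C1 bears a formal minus charge and has two neighbours, O3 and C2. O3 bears a formal plus charge, is doubly bonded to C1 and holds one hydrogen. Read plainly, the head of the molecule is a carbene carbon with a hydroxyl group on it, written with formal charges.

C2 is a methylene carbon that links C1 to C7. C7 is a carbonyl carbon. It has a doubly bonded oxygen and a singly bonded oxygen, and the singly bonded oxygen carries an amino group. Counting off the drawing gives seven heavy atoms and five bonds to hydrogen: one on O3, two on C2 and two on the nitrogen.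

Now the other side of the arrow. C7-C1 forms. C7-C2 breaks. C1-O3 drops to a single bond, and C1-C2 rises to a double bond. So the carbonyl carbon, with both of its oxygens and the amino group, has crossed from one carbon to its neighbour. C1 has three neighbours at the end: O3, C2 and C7. O3 is a hydroxyl oxygen, and C2 is a methylene end with C1 as its one heavy neighbour. The formal charges are gone. The molecule that is there at the end is an enol, with a carbonyl group on the carbon that holds the hydroxyl group. No hydrogen has changed its atom: the five bonds to hydrogen of the start stand in the product too.

At the saddle point C7, C1 and C2 form a ring of three atoms, and C1-O3 lies outside that ring. Neither end of the first reaction holds a ring as drawn.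

The opening molecule of the second reaction has the same head. C4 bears the formal minus charge and has two neighbours, O12 and C5. O12 bears the formal plus charge, is doubly bonded to C4 and holds one hydrogen. C5 is a methylene carbon with two hydrogens, one of them H5, and it links C4 to an acetyl group. The acetyl group brings a carbonyl group and a methyl group, and there is no nitrogen anywhere in the molecule. The drawing has six heavy atoms and six bonds to hydrogen: one on O12, two on C5 and three on the methyl group.

C4-H5 forms. C5-H5 breaks. C4-O12 drops to a single bond, and C4-C5 rises to a double bond. So a hydrogen has crossed from one carbon to its neighbour, and no heavy atom has changed its partners. C4 has three neighbours at the end: O12, C5 and the former H5. C5 holds one hydrogen and the acetyl group, which comes through the step with its carbonyl and its methyl group untouched. The formal charges are gone here too, and the product is again an enol. Six bonds to hydrogen stand in the product, H5 now on a different carbon.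

At the saddle point C4, C5 and H5 form a ring of three atoms, and C4-O12 lies outside that ring. Neither end of the second reaction holds a ring as drawn.

Side by side, the two drawings share a plan. Each opens with a carbene carbon that holds a hydroxyl group, next to a methylene carbon that carries a carbonyl group. Each ends with a hydroxyl group on a carbon-carbon double bond. In each, one bond forms, one bond breaks, and two further bonds change their drawn order. In each, something leaves the methylene carbon and lands on the carbene carbon.

They part over what moves. In the first reaction a whole carbonyl carbon travels with its substituents, and the carbon that bears the hydroxyl group ends up carrying it. In the second reaction a single hydrogen travels, and the acetyl group stays on its carbon, at the other end of the double bond from the hydroxyl group.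

For the pair as drawn, one or more of the bonds that form or break in the second reaction end at a hydrogen atom, in the first reaction none does; both start from one molecule and end as one; the two are paired because their electronic barriers lie within 5.0 kcal/mol, their heavy atoms within three, they share no molecule and are not of one class.

Both paths run from a neutral opening molecule, drawn with formal charges, to an enol.

Each barrier is counted from the minimum at the reactant end of the path; all stand at ωB97M-V/def2-TZVP on geometries from B3LYP-D3(BJ)/def2-SVP in the gas phase. A frequency calculation at B3LYP-D3(BJ)/def2-SVP gives the zero-point and thermal terms; the temperature is 298.15 K.

The barrier of the first reaction, kind by kind, in kcal/mol: 26.0 (electronic energy), 25.0 (with zero-point energy), 24.6 (enthalpy), 26.4 (free energy, harmonic, 1 atm), 25.8 (free energy, low modes after Grimme, 1 M).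

The second reaction's barrier in kcal/mol: electronic energy 22.6; with zero-point energy 20.4; enthalpy 20.1; free energy (harmonic, 1 atm) 21.0; free energy (low modes after Grimme, 1 M) 20.7.

Moving the standard state from 1 atm to 1 M leaves both free-energy barriers as they are: in each reaction one species goes in and one saddle point comes out. What is left of the last step once the standard state is set aside, -0.6 in the first reaction and -0.3 kcal/mol in the second, is the low modes' treatment after Grimme.

The first reaction's barrier is the higher in both: by 3.4 kcal/mol in electronic energy and by 5.1 kcal/mol in free energy (low modes after Grimme, 1 M), a gap wider by 1.7 kcal/mol.

Zero-point energy gives +1.2, the step to enthalpy -0.1, the step to free energy +0.9 and the last step -0.3 kcal/mol to the first reaction's barrier less the second's: in sum +1.7 kcal/mol, from +3.4 kcal/mol in electronic energy to +5.1 kcal/mol in free energy (low modes after Grimme, 1 M); a plus raises the first reaction's barrier against the second's.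

Of the four steps zero-point energy moves the gap most; among pairs of this kind (a hydrogen at the changing bonds in one reaction alone; both from one molecule to one) drawn as this one is, computed alike, in which one step leads at all, it is that step in 74 of every 100.

Zero-point energy shifts the second reaction's barrier by -2.2 and the first reaction's by -1.0 kcal/mol; 1.2 kcal/mol lies between the two steps, and the lower one is the second reaction's.

C5-H5 joins a hydrogen to the methylene carbon that stands between C4 and the acetyl group in the second reaction.

In the calculation, above 2,500 cm-1 the first reaction has five modes in the reactant and five at the saddle point, the second six and five; in both the first count equals the number of bonds to hydrogen atoms; C5-H5, the one bond to hydrogen that breaks in the second reaction, stands beside one such mode that is missing at its saddle point; the first reaction has no bond to hydrogen that breaks and keeps every such mode.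

With the stretches of the bonds to hydrogen set apart from everything else, the first reaction's zero-point step has +0.4 from the modes above 2,500 cm-1 and -1.4 kcal/mol from all other modes together, the second's -4.1 and +1.9 kcal/mol: the part of the modes above 2,500 cm-1 is the lower in the second reaction, by 4.5 kcal/mol.

Our pair puts a moving hydrogen in the second reaction alone, and the zero-point step is the lower where a hydrogen is among the atoms whose bonds form or break, as in 79 of 100 pairs of this kind; here every pair of the kind is counted, whichever step leads, and only the two zero-point steps are compared.

The modes above 2,500 cm-1 are the stretches of the bonds to hydrogen; in the second reaction the hydrogen whose bond breaks has no such stretch at the saddle point, and that stretch's zero-point energy comes off the barrier; all other modes together take back 3.3 kcal/mol of the 4.5 kcal/mol that the modes above 2,500 cm-1 put between the two zero-point steps.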